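On seeing `[H]/N=C(/N)C(=C)[N+]#C[O-]` beside `[H]/N=C(/N)C(=O)N=C=C`, the forecaster thought of a shift of one carbon group across three atoms. The labelled reaction is `[H]/N=[C:1](/N)[C:7](=C)[N+:6]#[C:4][O-]>>[H]/N=[C:1](/N)[C:4](=O)[N:6]=[C:7]=C`. As drawn, C1 is the carbon that carries an imine nitrogen and an amino group, and in the reactant it is joined to C7. C7 in turn carries a terminal methylene group and the nitrogen N6, and N6 is joined to C4, which bears the oxygen. In the product C1 stands on C4, which is drawn as a carbonyl carbon, while N6, C7 and the methylene carbon are drawn as a cumulated chain. The C1-C4 bond forms and the C1-C7 bond breaks. The atoms C1, C7, N6 and C4 make up the ring of four atoms through which the group passes, and N6 keeps both of its neighbours throughout.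

The forecaster pictured N6 as the pivot of this ring, with the group on C1 swinging from one of its neighbours to the other. The forecaster reasoned that C1 is flanked by two nitrogen atoms and could therefore act as a nucleophilic migrating carbon, which was probably a mistake, since such an amidine carbon is electron-poor and normally electrophilic. It reasoned that C4 would be the electrophilic partner, and that the oxygen on C4 would take up the negative charge that develops. The forecaster argued that the tight four-centre arrangement should be costly, and that the stretching of a strong carbon-carbon single bond should add to the cost. It thought that the supposed push from the migrating carbon and the pull from C4 would make the step cheaper than the shift of a plain alkyl group. From these opposing effects the forecaster inferred its value for the barrier. The forecaster assumed that both carbon-carbon bonds would be about midway in their change at the saddle point, and it concluded that the transition state would be central. The forecaster expected the forming bond to be somewhat longer at that point than the breaking one.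

The geometry comes before the energy. The bond that has to be given up starts from a C1-C7 distance of 1.51 Å at the reactant end of the path, and the bond that replaces it ends with a C1-C4 distance of 1.52 Å at the product end of the path. Between these two minima, the path has a single stage. At the saddle point the optimised structure has a C1-C4 distance of 1.82 Å at the transition state. For this new bond, the forecast of 2.05 Å for C1-C4 was 0.23 Å too long. The old bond is found with a C1-C7 distance of 1.83 Å. The forecast of 1.90 Å for C1-C7 was 0.07 Å too long, which counts as a hit.

How far each bond has come can also be asked of the electron distribution, and here by bond order is meant the Wiberg bond order in the IAO basis, by charge the IAO charge, at B3LYP-D3(BJ)/def2-SVP. The migrating carbon is held to its two partners by a bond order of 0.51 for C1-C4 at the transition state and a bond order of 0.49 for C1-C7. The two bonds at the pivot nitrogen show a bond order of 1.32 for N6-C4 and a bond order of 1.34 for C7-N6. Expressed as progress, C1-C4 stands at 55% of its change in bond order, and C1-C7 stands at 50% of its change in bond order. Over the pair, the two forming and breaking bonds have made 52% of their change in bond order on average, and the four changes are described by a synchronicity of 0.96 at the transition state. On the place of the saddle point along the path, the blind forecast that the transition state would be central holds: the saddle point is central.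

The charges on the three carbon atoms of the ring can be followed from the starting minimum to the saddle point. C1 goes from a charge of 0.25 e on C1 at the reactant end of the path to a charge of 0.14 e on C1 at the transition state. C4 carries a charge of 0.51 e on C4 at the reactant end of the path and then a charge of 0.45 e on C4 at the transition state. For C7 the calculation finds a charge of 0.08 e on C7 at the reactant end of the path and then a charge of 0.23 e on C7 at the transition state.

What remains is the cost of passing through the ring of four atoms. As a convention, energies are given in electronic energy at ωB97M-V/def2-TZVP//B3LYP-D3(BJ)/def2-SVP in the gas phase, unless something else is named, and a barrier is counted from the minimum at the reactant end of the path. The two minima are related by a reaction energy in electronic energy between the minima at the two ends of the path at ωB97M-V/def2-TZVP//B3LYP-D3(BJ)/def2-SVP in the gas phase that comes to 20.5 kcal/mol. The climb to the saddle point comes out as an 88.7 kcal/mol barrier in electronic energy above the minimum at the reactant end of the path at ωB97M-V/def2-TZVP//B3LYP-D3(BJ)/def2-SVP in the gas phase. Against this value, the blind forecast of 38.0 kcal/mol for the barrier in electronic energy above the minimum at the reactant end of the path at ωB97M-V/def2-TZVP//B3LYP-D3(BJ)/def2-SVP in the gas phase was 50.7 kcal/mol too low.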